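Student: When someone quotes the barrier of this cycloaddition, which number do they mean?

Tutor: Look at the two molecules as drawn. In `C/[N+:3]([O-:2])=[CH:4]/C#N` the carbon C4 carries a cyano group, N3 carries a methyl group and a formal positive charge, and O2 carries the negative charge. In `FC(F)(F)[C:1]#[CH:5]` the carbon C1 carries the trifluoromethyl group, while C5 bears only a hydrogen. C4-C5 forms and O2-C1 forms, which gives `C[N:3]1[O:2][C:1](C(F)(F)F)=[CH:5][C@@H:4]1C#N`. The reacting atoms form a ring of five at the transition state.

A forecaster who saw only these structures expected the bending of the triple bond to cost energy. The forecaster reasoned that both partners lack electron density, so it thought that the usual acceleration would be muted. The forecaster concluded that the climb should exceed that of an activated alkene. For the reaction energy the forecaster argued that two pi bonds are exchanged for two sigma bonds, and that the charge separation of the first molecule would vanish.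

Now a convention is needed: what follows is electronic energy at ωB97M-V/def2-TZVP on geometries from B3LYP-D3(BJ)/def2-SVP in the gas phase wherever nothing else is named, with each barrier counted from the separated molecules. On that convention the calculation gives a barrier of 11.8 kcal/mol in electronic energy above the separated molecules at ωB97M-V/def2-TZVP//B3LYP-D3(BJ)/def2-SVP in the gas phase. The blind forecast of 15.5 kcal/mol for the barrier in electronic energy above the separated molecules at ωB97M-V/def2-TZVP//B3LYP-D3(BJ)/def2-SVP in the gas phase was 3.7 kcal/mol too high. Across the whole step there is a reaction energy of -51.6 kcal/mol in electronic energy between the separate, relaxed molecules of the two sides at ωB97M-V/def2-TZVP//B3LYP-D3(BJ)/def2-SVP in the gas phase. As to that energy, the blind forecast of -42.0 kcal/mol for the reaction energy in electronic energy between the separate, relaxed molecules of the two sides at ωB97M-V/def2-TZVP//B3LYP-D3(BJ)/def2-SVP in the gas phase was 9.6 kcal/mol too high.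

From where else can the count begin? For the same saddle point one also finds a barrier of 17.1 kcal/mol in electronic energy above the complex of the two partners at ωB97M-V/def2-TZVP//B3LYP-D3(BJ)/def2-SVP in the gas phase. At the level of the geometry itself, counted from the complex of the two partners the barrier in electronic energy at B3LYP-D3(BJ)/def2-SVP in the gas phase is 7.6 kcal/mol higher than counted from the separated molecules. Keep basis-set superposition in mind: with a double-zeta basis, partners that sit close use each other's basis functions, so the complex and the saddle point both come out a few kcal/mol too low relative to the separated molecules.

Next come the other levels on unchanged geometries: the barrier in electronic energy above the separated molecules in the gas phase, always with the saddle point and the minima on both sides as optimised at B3LYP-D3(BJ)/def2-SVP, comes to 8.1 kcal/mol at B3LYP-D3(BJ)/def2-SVP, 8.4 kcal/mol at M06-2X/6-31G(d), 10.5 kcal/mol at PBE0-D3(BJ)/def2-TZVP and 11.8 kcal/mol at ωB97M-V/def2-TZVP. Against the geometry's own level, in electronic energy in the gas phase, the change from B3LYP-D3(BJ)/def2-SVP to M06-2X/6-31G(d)//B3LYP-D3(BJ)/def2-SVP moves the barrier, counted from the separated molecules, by 0.3 kcal/mol, which counts as about the same. For the remaining comparison, in electronic energy in the gas phase, the change from B3LYP-D3(BJ)/def2-SVP to PBE0-D3(BJ)/def2-TZVP//B3LYP-D3(BJ)/def2-SVP raises the barrier, counted from the separated molecules, by 2.4 kcal/mol.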